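Let us start with the drawing, and you read off what sits where. Here is the methyl member as drawn: `C/[CH:2]=[CH:5]/[CH:3]=[CH2:8].COC(OC)[CH:9]=[O:6]>>COC(OC)[C@@H:9]1[CH2:8][CH:3]=[CH:5][C@@H:2](C)[O:6]1`. C2, at one end of the diene, carries a methyl group, and C8, at the other end, is a plain methylene end. On the aldehyde, C9 carries the dimethoxymethyl group and O6 is bonded to C9 alone. Swap that methyl group for fluorine and you have the fluoro member, whose diene is `C=C/C=C/F`. The aldehyde stays as it is.

What has been changed, and where? One group, and it sits directly on C2, an atom that gains a bond. Which bonds form? C8-C9 forms and C2-O6 forms, and the product is a six-membered ring with oxygen in it. C3-C5 rises to a double bond, while C2-C5, C3-C8 and C9-O6 drop to single bonds.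

What should the group on C2 do? The forecaster reasoned that the aldehyde would draw electrons from the diene. It thought that C8-C9 would run ahead of C2-O6 and that positive character would build at C2. A methyl group should ease that charge and push up the diene's occupied orbital. Fluorine should pull electron density out of the diene and make C2 a poorer partner for the oxygen. The forecaster expected the methyl member to have the lower barrier, and it guessed the size of the gap as well.

The setting, unless another is named: electronic energy, ωB97M-V/def2-TZVP//B3LYP-D3(BJ)/def2-SVP, the gas phase, with a barrier measured from the separated molecules. Start with the order of the two members. The blind forecast that the methyl member would have the lower barrier does not hold: the barrier in electronic energy above the separated molecules at ωB97M-V/def2-TZVP//B3LYP-D3(BJ)/def2-SVP in the gas phase for the fluoro member, 17.8 kcal/mol, is lower than that for the methyl member, 19.0 kcal/mol. And the size of the gap? The blind forecast of 2.0 kcal/mol for the gap by which the methyl member would lie below the other, both barriers taken in electronic energy above the separated molecules at ωB97M-V/def2-TZVP//B3LYP-D3(BJ)/def2-SVP in the gas phase, came out 3.2 kcal/mol too large. For the change on C2, the barrier in electronic energy above the separated molecules at ωB97M-V/def2-TZVP//B3LYP-D3(BJ)/def2-SVP in the gas phase of the fluoro member lies 1.2 kcal/mol below that of the methyl member.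

Now look inside each transition state. Bond orders are Wiberg bond orders in the IAO basis, at B3LYP-D3(BJ)/def2-SVP. On the changed carbon the question is C2-O6, the bond that closes there. At the transition state of the fluoro member, C2-O6 is less advanced than C8-C9. How do the two members compare, bond by bond? The two members are about the same in the mean share of their change in bond order that the two forming bonds have made, the share of its change in bond order that C8-C9 has made, the share of its change in bond order that C2-O6 has made and the synchronicity, all at the transition state. And where on the path does each saddle point stand? The transition state is early in both members.

Where does the step end? The reaction energy in electronic energy between the separate, relaxed molecules of the two sides at ωB97M-V/def2-TZVP//B3LYP-D3(BJ)/def2-SVP in the gas phase for the methyl member, -31.3 kcal/mol, is higher than that for the fluoro member, -40.4 kcal/mol. One last look at the two barriers. The barrier in electronic energy above the separated molecules at B3LYP-D3(BJ)/def2-SVP in the gas phase for the fluoro member, 11.5 kcal/mol, is lower than that for the methyl member, 12.7 kcal/mol.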